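Study notes on this step, for later me.

Start at the reactant end, with two separate molecules and every bond still as drawn. The step as drawn: `C/[CH:7]=[N+:4](/C)[O-:5].CC[CH:2]=[S:1]>>CC[C@@H:2]1[O:5][N:4](C)[C@H:7](C)[S:1]1`. As drawn, from left to right, this step is a 1,3-dipolar cycloaddition of a nitrone to a thiocarbonyl group.

Look at `C/[CH:7]=[N+:4](/C)[O-:5]`. C7 carries a methyl group and one hydrogen and is double-bonded to N4. N4 carries the formal positive charge and a second methyl group, and it is single-bonded to O5, which carries the formal negative charge. Now `CC[CH:2]=[S:1]`: C2 carries an ethyl group and one hydrogen and is double-bonded to S1. In the drawn product, `CC[C@@H:2]1[O:5][N:4](C)[C@H:7](C)[S:1]1`, these five atoms make up a five-membered ring, running C2, O5, N4, C7, S1 and back to C2, and the formal charges on N4 and O5 are gone. The drawing also fixes two stereocentres, C2 and C7.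

Two bonds form: C7-S1 and O5-C2. In the drawing, C7-N4 drops to a single bond and S1-C2 drops to a single bond. N4-O5 stands as a single bond on both sides of the drawing. At the transition state the reacting atoms form a ring of five atoms, and the arrangement is exo, with the ethyl group on C2 pointing away from N4.

For bookkeeping, unless something else is named, an energy here is an electronic energy at B3LYP-D3(BJ)/def2-SVP in the gas phase and a barrier is counted from the complex of the two partners. Also, bond orders are Wiberg bond orders in the IAO basis and charges are IAO charges. The path runs in one stage.

Look at C7-S1 and O5-C2 on the climb: 26% into the stretch of the path in which the bonds change, the electronic energy at B3LYP-D3(BJ)/def2-SVP in the gas phase stands at 2.1 kcal/mol above the complex of the two partners; C7-S1 is 2.78 Å long (bond order 0.14), O5-C2 is 2.23 Å long (0.22).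

How high is the barrier? The calculation gives a barrier that comes to 3.2 kcal/mol in electronic energy above the complex of the two partners at B3LYP-D3(BJ)/def2-SVP in the gas phase. Right beside it stands a barrier that comes to 4.6 kcal/mol in electronic energy above the complex of the two partners at ωB97M-V/def2-TZVP//B3LYP-D3(BJ)/def2-SVP in the gas phase.

Where does the transition state lie? 44% of the stretch of the path in which the bonds change lies before the transition state.

Is it early or late by bond order? At the transition state the two forming bonds stand, on average, at 32% of their change in bond order; under 40% counts as early and over 60% as late, so it is early; the per cent of the stretch measures something else, the place on the way.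

Once more C7-S1 and O5-C2: 50% into the stretch of the path in which the bonds change, the electronic energy at B3LYP-D3(BJ)/def2-SVP in the gas phase stands at 3.0 kcal/mol above the complex of the two partners; C7-S1 is 2.54 Å long (bond order 0.33), O5-C2 is 1.94 Å long (0.46). At 50% of that stretch the path is not yet at its end: the energy there lies 21.3 kcal/mol above the minimum at the product end of the path. The step comes out with a -18.3 kcal/mol reaction energy in electronic energy between the minima at the two ends of the path at B3LYP-D3(BJ)/def2-SVP in the gas phase.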